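Which groups sit on or next to the reacting atoms of `[CH:7]#[N+:9][CH2-:6].COC(=O)[C:4]1=[CH:3]C(=O)C=CC1=O>>COC(=O)[C@@:4]12C(=O)C=CC(=O)[C@@H:3]1[CH2:6][N:9]=[CH:7]2`? The left side holds two molecules, and each can be read atom by atom.

In `[CH:7]#[N+:9][CH2-:6]`, C7 carries one hydrogen and a triple bond to N9. N9 carries a formal positive charge and is bonded to C6, a methylene end with a formal negative charge. No further group sits on these three atoms.

In `COC(=O)[C:4]1=[CH:3]C(=O)C=CC1=O`, C4 and C3 share a ring double bond. C4 carries the methyl ester group, and C3 carries one hydrogen. One ketone carbonyl is bonded to C4, and the other is bonded to C3. The ring is six-membered and holds a second carbon-carbon double bond, opposite the one between C4 and C3.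

What kind of step joins these two molecules?

The step drawn here, read from left to right, is a 1,3-dipolar cycloaddition of a nitrile ylide to an alkene.

Which atoms meet, and which bonds change as drawn? C7-C4 forms, joining the hydrogen-bearing end of the first molecule to the ester-bearing ring carbon. C6-C3 forms, joining the methylene end to the ring carbon that carries hydrogen. C4-C3 drops to a single bond. No bond breaks.

What does the right side hold? The product `COC(=O)[C@@:4]12C(=O)C=CC(=O)[C@@H:3]1[CH2:6][N:9]=[CH:7]2` has a new five-membered ring, made of C4, C3, C6, N9 and C7. This ring shares the bond between C4 and C3 with the six-membered ring. The new ring holds one double bond, between N9 and C7, and N9 carries no formal charge.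

What surrounds each former reacting atom in the product? C4 has four carbon neighbours: the ester carbon, a ketone carbon, C3 and C7. C3 has one hydrogen and three carbon neighbours: a ketone carbon, C4 and C6. C6 is a methylene group between C3 and N9, and C7 keeps its hydrogen.

Which parts stay as drawn? The methyl ester group, both ketone carbonyls and the second carbon-carbon double bond of the six-membered ring pass through the step unchanged.

A bond's progress is the share made of its change in Wiberg bond order from end to end of the path; the energies, electronic, in the gas phase, at B3LYP-D3(BJ)/def2-SVP, count from the complex of the two partners.

1.7 kcal/mol is the barrier, -56.6 kcal/mol the reaction energy.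

At the saddle point C7-C4 measures 2.48 Å (bond order 0.17) and C6-C3 measures 2.42 Å (bond order 0.23).

There the two forming bonds have come 17% of their way on the mean; in its class, 166 steps computed alike, the median is 23% and eight of ten lie between 17% and 27%: this step lies at the lower edge of that span, within a point of its end.

Cut in two at their median reaction energy, -61.9 kcal/mol, these steps part so: the more downhill half has its saddle points at a median of 22%, the other half at 24%: in this class the bonds have come less far at the saddle points of the more downhill steps; this step is of the less downhill half.

Beside two other classes computed alike, from the most downhill on, each with its median reaction energy and the median of how far the bonds have come at its saddle points: this step's own class, 166 steps: -61.9 kcal/mol, 23%; 434 steps of the kind a 1,3-dipolar cycloaddition of an azide to an alkene: -21.0 kcal/mol, 35%; 210 steps of the kind an electrocyclic ring opening of a cyclobutene: -9.5 kcal/mol, 45%.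

In this step's class the bonds have come within 6 points of the class's median in eight of ten or more of the steps: so much to allow for on a next step of the class; less far the more downhill that next step is. For steps of this kind the more reliable ωB97M-V/def2-TZVP puts the reaction energy about 8 kcal/mol lower than B3LYP-D3(BJ)/def2-SVP does, which would make it about -65 kcal/mol for this step. At ωB97M-V/def2-TZVP the median reaction energy for this step's class would be about -70 kcal/mol in place of -61.9 kcal/mol.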